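`C/[C:5](N)=[N:1]\[CH:7](N)[NH:4]C`

The bond to make is N4-C5 and the bond to break is C7-N4, in the reaction `C/[C:5](N)=[N:1]\[CH:7](N)[NH:4]C>>C[C:5](N)(/[N:1]=[CH:7]/N)[NH:4]C`. In this step, as in every member of its class, a carbon-nitrogen bond forms, a carbon-nitrogen bond breaks, a carbon-nitrogen single bond becomes a double bond and a carbon-nitrogen double bond becomes a single bond; the members are steps that start from one molecule, all from a public data set and recomputed here. The sorting looks at the changing bonds and at which of them share an atom, at nothing beyond in the molecule; the members hold up to 10 non-hydrogen atoms.

The reactant is a single open-chain molecule built on the chain C5, N1, C7, with N1 in the middle. C5 carries a methyl group and an amino group and is double-bonded to N1. N1 bears no hydrogen as drawn and is single-bonded to C7. C7 is a saturated carbon: it carries one hydrogen, an amino group and N4, and N4 in turn carries one hydrogen and a methyl group. Reactant and product are isomers, with N4 moved from C7 to C5 and taking its hydrogen and its methyl group along. C5-N1 drops to a single bond and C7-N1 rises to a double bond. At the saddle point the reacting atoms N1, C5, N4 and C7 form a ring of four atoms. The product is again an open chain. What is new in it is a C5 with four single bonds, to its methyl group, its amino group, N1 and N4, and a C7 that bears one hydrogen, its amino group and the double bond to N1.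

The geometries come from B3LYP-D3(BJ)/def2-SVP; the barriers, electronic energies in the gas phase, count from the minimum at the reactant end of the path. At B3LYP-D3(BJ)/def2-SVP this step's barrier is 48.6 kcal/mol, at ωB97M-V/def2-TZVP 47.6 kcal/mol: a move by -1.0 kcal/mol. That move has a median of -1.3 kcal/mol in its class (116 steps computed alike) and runs from -3.4 kcal/mol to +0.4 kcal/mol in eight of ten: this step lies inside that span. The class's median move, -1.3 kcal/mol, is smaller than the allowance, so it is the allowance that counts; for a next step of this class computed alike, add the class's median to its barrier at B3LYP-D3(BJ)/def2-SVP and allow 2.1 kcal/mol either way for the barrier at ωB97M-V/def2-TZVP: it held in eight of ten or more of these steps. With nothing added this step's barriers at B3LYP-D3(BJ)/def2-SVP and at ωB97M-V/def2-TZVP lie 1.0 kcal/mol apart; with the median added the sum reads 47.3 kcal/mol and misses by 0.3 kcal/mol: within the allowance. This step is itself among the 116 steps counted.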